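`Fc1ccccc1[C:4]1=[C:6](F)[C:10](=[O:7])[C:1](=[O:8])[O:3]1`

Let us look at what is on the board. The ring is five-membered. C1 and C10 sit side by side, and each carries an exocyclic oxygen, O8 on C1 and O7 on C10, so we have two adjacent carbonyl groups. O3 links C1 to C4. C4 carries the ortho-fluorophenyl group, and its neighbour C6 carries a fluorine.

We write the step out: `Fc1ccccc1[C:4]1=[C:6](F)[C:10](=[O:7])[C:1](=[O:8])[O:3]1>>[O+:8]#[C-:1].Fc1ccccc1[C:4](=[O:3])[C:6](F)=[C:10]=[O:7]`.

As drawn, from left to right, this step is a loss of carbon monoxide from a furan-2,3-dione to an alpha-oxoketene.

In the same step O3-C1 and C1-C10 break, and C1 leaves with O8 as carbon monoxide. On the remaining chain O3-C4 rises to a double bond, C6-C4 drops to a single bond and C10-C6 rises to a double bond, while in the departing carbon monoxide C1-O8 rises to a triple bond.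

How hard should that be? The forecaster reasoned that two adjacent carbonyl groups in a small ring would be an unfavourable arrangement. It reasoned that the lone pairs of O3 would push toward C4 and that the C10 carbonyl would develop into the ketene, which would couple the two breaking bonds. It concluded that the loss of carbon monoxide should be accessible. For the balance of the step, the forecaster reasoned that the strong triple bond of carbon monoxide and the relief of carbonyl repulsion would be offset by turning two sigma bonds into a cumulene and a free diatomic. It concluded that the electronic energy should end slightly uphill.

Now we want numbers, so we fix our count: unless something else is named, barriers are counted from the reactant at its lowest located minimum and given in electronic energy, in the gas phase, at ωB97M-V/def2-TZVP//B3LYP-D3(BJ)/def2-SVP.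

The calculation gives a 31.8 kcal/mol barrier above the reactant at its lowest located minimum, in electronic energy at ωB97M-V/def2-TZVP//B3LYP-D3(BJ)/def2-SVP in the gas phase.

The blind forecast of 31.0 kcal/mol for the barrier in electronic energy above the reactant at its lowest located minimum at ωB97M-V/def2-TZVP//B3LYP-D3(BJ)/def2-SVP in the gas phase lies 0.8 kcal/mol under the calculated value and counts as a hit.

Where else can we start the count? The path has its own minimum on the reactant side. From there we have a 31.8 kcal/mol barrier above the minimum at the reactant end of the path, in electronic energy at ωB97M-V/def2-TZVP//B3LYP-D3(BJ)/def2-SVP in the gas phase.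

Next we keep the geometries and change the level. The barrier in electronic energy above the reactant at its lowest located minimum in the gas phase, always with the saddle point and the minima on both sides as optimised at B3LYP-D3(BJ)/def2-SVP, comes to 34.2 kcal/mol at B3LYP-D3(BJ)/def2-SVP, 30.0 kcal/mol at B3LYP-D3(BJ)/def2-TZVP, 38.9 kcal/mol at PBE0-D3(BJ)/def2-TZVP and 31.8 kcal/mol at ωB97M-V/def2-TZVP.

We begin with the same functional: from B3LYP-D3(BJ)/def2-SVP to B3LYP-D3(BJ)/def2-TZVP//B3LYP-D3(BJ)/def2-SVP the barrier, counted from the reactant at its lowest located minimum, falls by 4.2 kcal/mol; both barriers are in electronic energy in the gas phase.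

Then we swap the functional too: from B3LYP-D3(BJ)/def2-SVP to PBE0-D3(BJ)/def2-TZVP//B3LYP-D3(BJ)/def2-SVP the barrier, counted from the reactant at its lowest located minimum, rises by 4.7 kcal/mol; both barriers are in electronic energy in the gas phase.

Finally, we ask where the step leads.

The step has a reaction energy of 20.1 kcal/mol between the minima at the two ends of the path, in electronic energy at ωB97M-V/def2-TZVP//B3LYP-D3(BJ)/def2-SVP in the gas phase.

We also write down a reaction energy of 27.4 kcal/mol between the minima at the two ends of the path, in electronic energy at B3LYP-D3(BJ)/def2-SVP in the gas phase.

The board then takes a reaction energy of 22.1 kcal/mol between the separate, relaxed molecules of the two sides, in electronic energy at ωB97M-V/def2-TZVP//B3LYP-D3(BJ)/def2-SVP in the gas phase.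

The blind forecast of 6.0 kcal/mol for the reaction energy in electronic energy between the separate, relaxed molecules of the two sides at ωB97M-V/def2-TZVP//B3LYP-D3(BJ)/def2-SVP in the gas phase lies 16.1 kcal/mol under the calculated value.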